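A: The forecaster thought of ester pyrolysis on seeing these structures.

B: Which structures?

A: As drawn: `C([C:2]1([CH2:9]OC1)[O:6][C:5](C)=[O:1])#CC#Cc1cc2n(C(=O)N(CC[C@](C)(C(=O)NO)S(=O)(C)=O)C2)c1>>[O:6]=[C:5]([OH:1])C.O=S([C@](CCN1Cc2cc(C#CC#C[C:2]3CO[CH:9]=3)cn2C1=O)(C(NO)=O)C)(=O)C`. Read left to right, the step is a loss of acetic acid from an acetate.

B: What can be read off the drawing?

A: C2 sits in a four-membered ring that also holds a ring oxygen and C9. C2 bears the ester oxygen O6 and the diyne chain, and C9 bears H9. Two bonds break, O6-C2 and C9-H9, and one forms, O1-H9. In the product C2-C9 rises to a double bond, C5-O6 becomes a double bond and C5-O1 drops to a single bond.

B: How did the forecaster reach a barrier?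

A: The forecaster pictured O1 reaching across to H9 while O6-C2 stretched, with cationic character at C2. The diyne chain on tertiary C2 should stabilise that positive charge and lower the barrier.

B: What pushes the other way?

A: The four-membered ring should resist the flattening a cation-like centre needs. The ring oxygen should withdraw electron density and destabilise the charge at C2. The forecaster judged that a double bond inside the ring would make the reaction strongly uphill, and that part of this cost would reach the transition state.

B: So what was the estimate built on?

A: The forecaster assumed an ordinary tertiary acetate as the base. It reasoned that the ring penalties would add to this base and that the diyne would offset part of them.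

B: And the moving hydrogen?

A: The forecaster expected H9 to sit roughly between C9 and O1. It reasoned that a weakly acidic hydrogen and a costly product would make the transfer fairly advanced.

B: What stands behind the numbers?

A: The source of the coordinates and energies is OrbMol v2 (a neural network potential). The potential approximates ωB97M-V with def2-TZVPD. Each electronic energy includes a correction from a small network taught on related steps at the potential's target DFT level. The zero is the minimum on the reactant side, with gas-phase electronic energy.

B: How do the two sides compare?

A: The step comes out with a reaction energy of 8.1 kcal/mol from start to end of the path, where the products lie together as one complex.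

B: How high is the climb?

A: The calculation gives a barrier that comes to 55.5 kcal/mol. The blind guess of 55.0 kcal/mol for the barrier proved 0.5 kcal/mol too low. One starting conformer underlies the barrier.

B: Now the geometry of the reactant.

A: The computed structure shows O6-C2 measuring 1.43 Å in the path's first minimum and C9-H9 at 1.09 Å at the start of the path.

B: And the ester side at the transition state?

A: That structure shows O6-C2 at 2.13 Å in the transition structure.

B: What else does it show?

A: Bond orders are Wiberg's, from GFN2-xTB. The ring carbons and the ester oxygen carry a bond order of 0.20 for O6-C2 at the transition state and a bond order of 1.25 for C2-C9. The acetate unit carries a bond order of 1.40 for C5-O1 and a bond order of 1.51 for C5-O6. H9 carries a bond order of 0.49 for C9-H9 and a bond order of 0.34 for O1-H9.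

B: What is the distance on the carbon side of H9?

A: The optimised geometry shows C9-H9 of length 1.29 Å in the transition structure. The guess of 1.33 Å for C9-H9 came out 0.04 Å too long.

B: And on the oxygen side?

A: Here the saddle point has O1-H9 at 1.34 Å in the transition state. The forecast of 1.28 Å for O1-H9 lay 0.06 Å too short. Zero-point energy is missing from the electronic energies, and a hydrogen moves in this step.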